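At the reactant end of the path no bond has started to change, and the molecule is still the ketone `COC[C:2](=[O:7])[CH2:6][Si:1](C)(C)C`. The other end of the path is the silyl enol ether `COC[C:2]([O:7][Si:1](C)(C)C)=[CH2:6]`. As drawn, from left to right, this step is a 1,3-shift of a silyl group from carbon to oxygen.

I read this the way I read any scheme on the board, atom by atom, starting at the carbonyl. C2 is the carbonyl carbon, double-bonded to O7, and it carries no hydrogen. It has two carbon neighbours. One is a methylene carbon that carries a methoxy group, so C2 bears a methoxymethyl group on that side. The other neighbour is C6, a methylene carbon with two hydrogens, and the fourth bond of C6 goes to silicon. Si1 carries three methyl groups. With them it forms a trimethylsilyl group, and the three methyl groups stay on Si1 from one end of the path to the other. In the ketone, O7 has C2 as its one neighbour.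

Now the bookkeeping of the bonds. Si1-O7 forms, and this new bond puts the silyl group on the oxygen. Si1-C6 breaks, and C6 keeps its two hydrogens and its link to C2. The other two changes lie between C6, C2 and O7: C6-C2 rises to a double bond, and C2-O7 drops to a single bond. Four bonds change in all, and every one of them lies among the four atoms Si1, C6, C2 and O7.

The rest of the molecule comes through as drawn. The methoxymethyl group stays on C2, and the bonds of its oxygen do not change. In the product, C2 carries that same group, O7 and a double bond to C6, which is now a terminal methylene. O7 now stands between C2 and Si1. One molecule goes in and one comes out, and the two are isomers: nothing is added and nothing is lost.

Energies are electronic, at B3LYP-D3(BJ)/def2-SVP in the gas phase, counted from the minimum at the reactant end of the path; how far a bond has come means the share made of its change in Wiberg bond order between the path's two ends. 34.8 kcal/mol is the barrier, -7.5 kcal/mol the reaction energy. At the saddle point Si1-O7 measures 2.00 Å (bond order 0.39) and Si1-C6 measures 2.30 Å (bond order 0.35). 53%: so far, on the mean, the two forming and breaking bonds have come at the saddle point; over 56 steps of the class, computed alike, the median is 54%, and the middle eight tenths run from 52% to 55%: this step lies at the lower edge of that span, within a point of its end. Cut in two at their median reaction energy, -7.7 kcal/mol, these steps stand so: the more downhill half has its saddle points at a median of 54%, the other half at 54%: within a point of each other: in this class the two halves do not part; this step is of the less downhill half. Beside two other classes computed alike, from the most downhill on, each with its median reaction energy and the median of how far the bonds have come at its saddle points: an epoxidation of an alkene by a peracid (the Prilezhaev reaction), 176 steps: -53.6 kcal/mol, 27%; this step's class, 56 steps: -7.7 kcal/mol, 54%; a 1,5-shift of an acyl group between the two oxygens of an enol ester of a 1,3-dicarbonyl compound, 175 steps: +0.3 kcal/mol, 50%. Within 2 points of the median of this step's class: there lie eight of ten or more of its steps, and so much a next step of the class has to allow for.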